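Notes for later. The first reaction, as drawn: `C[C@@H:7]([OH:4])[C@H:6](N)[CH:5]=O>>C/[CH:7]=[CH:6]\N.O=[CH:5][OH:4]`. The second reaction, as drawn: `C[NH:8][CH2:2][NH:12][N:3]=[CH2:9]>>C[N:8]=[CH2:2].[NH+:3](=[CH2:9])[NH-:12]`.

Start with the first reaction and read the reactant along its chain. One molecule goes in, a chain of four carbons. A methyl group sits at one end, then comes C7 with a hydroxyl group, whose oxygen is O4. Next along is C6 with an amino group, and the chain ends at C5, an aldehyde carbon with its carbonyl oxygen and one hydrogen. C7 and C6 are both stereocentres in the drawing, and each carries one hydrogen of its own. There is no ring anywhere in this molecule. Two molecules come out. One is an enamine, a three-carbon chain with a double bond and an amino group: methyl group, C7, C6, amino group. The other is formic acid, and it holds C5 and O4 from the labelled set, plus the carbonyl oxygen that C5 had from the start.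

Now the bonds. C5-O4 forms: the oxygen that sat on C7 ends up on the aldehyde carbon. C6-C5 breaks, and the aldehyde carbon comes off the chain. C7-O4 breaks too, and the hydroxyl oxygen comes off its old carbon. C7-C6 rises to a double bond. One bond forms, two break. Seen from O4, one carbon partner is swapped for another, and its hydrogen stays with it the whole way. Seen from C5, a carbon neighbour is swapped for an oxygen neighbour, and the carbonyl oxygen and the hydrogen stay. C7 and C6 each give up one neighbour and end up doubly joined to each other, and both stereocentres are gone at the end. The reacting atoms form a ring of four atoms at the transition state: going round it, C7, O4, C5, C6. The methyl group and the amino group simply ride along. Counting bonds to hydrogen off the reactant gives nine: three on the methyl group, one each on C7, C6, C5 and O4, two on the amino group. All nine are still drawn in the two products.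

All barriers here stand at ωB97M-V/def2-TZVP on geometries from B3LYP-D3(BJ)/def2-SVP in the gas phase; each barrier is counted from the minimum at the reactant end of the path. Temperature 298.15 K; zero-point and thermal terms from a frequency calculation at B3LYP-D3(BJ)/def2-SVP. The first reaction's barrier in kcal/mol: electronic energy 60.1; with zero-point energy 57.9; enthalpy 57.8; free energy (harmonic, 1 atm) 58.0; free energy (low modes after Grimme, 1 M) 58.1.

The second reaction opens with a chain of nitrogens and carbons. Again one molecule goes in, an open chain with no ring, built from three nitrogens and three carbons. At one end a methyl group stands on N8, and N8 carries H8 as well. C2, a methylene carbon, links N8 to N12, and N12 bears one hydrogen. N12 is joined to N3, the imine nitrogen, and N3 is double-bonded to C9, the methylene end of the chain. Two molecules come out again. One is an imine: the methyl group on N8, and N8 double-bonded to C2. The other holds N12, N3 and C9 and is drawn with formal charges, plus on N3 and minus on N12. The two charges sit on neighbouring nitrogens, and the molecule as a whole is neutral. In it N3 carries the former H8, and N12 keeps its own hydrogen.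

The changes, one by one. N3-H8 forms: the hydrogen that sat on N8 ends up on the imine nitrogen. N8-H8 breaks. C2-N12 breaks, and the chain comes apart between those two atoms. C2-N8 rises to a double bond, the one in the imine. C9-N3 is drawn double on both sides of the arrow, and I leave it at that. Again one bond forms and two break; here the one that forms and one of the two that break end at H8. That hydrogen starts on N8 and finishes on N3, and these two nitrogens stand in different products at the end. Counting bonds to hydrogen on the reactant gives nine here too: three on the methyl group, H8 on N8, two on C2, one on N12, two on C9. All nine are drawn in the products, with H8 on its new atom.

The barrier of the second reaction, kind by kind, in kcal/mol: 60.8 (electronic energy), 55.7 (with zero-point energy), 55.9 (enthalpy), 55.5 (free energy, harmonic, 1 atm), 55.5 (free energy, low modes after Grimme, 1 M).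

Both arrows start from a single open chain and end at two molecules. A move of the standard state from 1 atm to 1 M changes neither free-energy barrier: one species goes in and one saddle point comes out in each reaction. What is left of the last step once the standard state is set aside, +0.1 in the first reaction and 0.0 kcal/mol in the second, is the low modes' treatment after Grimme.

Back to the drawings, with both in view. The first reaction's reactant has seven heavy atoms: four carbons, two oxygens, one nitrogen. The second reaction's has six: three carbons, three nitrogens. One carries an aldehyde, a hydroxyl group and an amino group on a carbon chain; the other runs through its nitrogens and has an imine at one end. Alike in both: one bond forms, two break, nine bonds to hydrogen are drawn at the start, and one product has a double bond that the reactant did not have at that spot. Not alike: two stereocentres stand in the first reactant and none in the second, and formal charges appear in the second reaction's products alone. In the first reaction the atom that changes partners is O4, a heavy atom. In the second reaction it is H8.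

Side by side, one or more of the bonds that form or break in the second reaction end at a hydrogen atom, in the first reaction none does; both start from one molecule and end as more than one; the two are paired because their electronic barriers lie within 5.0 kcal/mol, their heavy atoms within three, they share no molecule and are not of one class. In electronic energy the two barriers lie within 1.0 kcal/mol of each other; in free energy (low modes after Grimme, 1 M) the first reaction's is the higher by 2.6 kcal/mol. Zero-point energy changes the first reaction's barrier less the second's by +2.9, the step to enthalpy by -0.3, the step to free energy by +0.6 and the last step by +0.1 kcal/mol: +3.3 kcal/mol in all, from -0.7 kcal/mol in electronic energy to +2.6 kcal/mol in free energy (low modes after Grimme, 1 M); a plus raises the first reaction's barrier against the second's. The largest of the four parts is that of zero-point energy; among pairs of this kind (a hydrogen at the changing bonds in one reaction alone; both from one molecule to more than one) drawn as this one is, computed alike, in which one step leads at all, it is that step in 81 of every 100. Adding zero-point energy moves the second reaction's barrier by -5.1 and the first reaction's by -2.2 kcal/mol: the second reaction's step is the lower by 2.9 kcal/mol.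

N8-H8 sits at the methylamino end of the chain in the second reaction as drawn, on the nitrogen that also carries the methyl group. In the calculation, above 2,500 cm-1 the first reaction has nine modes in the reactant and nine at the saddle point, the second nine and eight; in both the first count equals the number of bonds to hydrogen atoms; N8-H8, the one bond to hydrogen that breaks in the second reaction, stands beside one such mode that is missing at its saddle point; the first reaction has no bond to hydrogen that breaks and keeps every such mode. Next come the stretches of the bonds to hydrogen and everything else: the first reaction's zero-point step has +0.4 from the modes above 2,500 cm-1 and -2.6 kcal/mol from all other modes together, the second's -4.6 and -0.5 kcal/mol: the part of the modes above 2,500 cm-1 is the lower in the second reaction, by 5.0 kcal/mol. Back at the two drawings, in this pair, as in 82 of 100 of its kind, the lower zero-point step is that of the reaction with a hydrogen among the atoms whose bonds form or break; here every pair of the kind is counted, whichever step leads, and only the two zero-point steps are compared. The modes above 2,500 cm-1 are the stretches of the bonds to hydrogen; in the second reaction the hydrogen whose bond breaks has no such stretch at the saddle point, and that stretch's zero-point energy comes off the barrier; of the 5.0 kcal/mol that the modes above 2,500 cm-1 put between the two zero-point steps, all other modes together take back 2.1 kcal/mol.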